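`FC(F)(F)[C:5]#[N+:2][O-:6].COC[C:3](C(F)F)=[O:1]`

Student: Which atoms make up the ring in which the bonds change here, and what happens to them?

Tutor: The ring holds five atoms: C5, N2 and O6 from one molecule, O1 and C3 from the other. Let us begin with the reaction as drawn: `FC(F)(F)[C:5]#[N+:2][O-:6].COC[C:3](C(F)F)=[O:1]>>COC[C@@:3]1(C(F)F)[O:6][N:2]=[C:5](C(F)(F)F)[O:1]1`. As drawn, from left to right, this step is a 1,3-dipolar cycloaddition of a nitrile oxide to a carbonyl group. Partner A is `[O-:6][N+:2]#[C:5]C(F)(F)F`, which bears N2, C5 and O6, and partner B is `COC[C:3](=[O:1])C(F)F`, which bears O1 and C3.

Now read the drawing atom by atom. In partner A, C5 carries the trifluoromethyl group and a triple bond to N2, and N2 carries O6, with a formal positive charge on N2 and a formal negative charge on O6. In partner B, C3 carries a difluoromethyl group and a methoxymethyl group, and it has a double bond to O1. Two bonds form, C5-O1 and O6-C3, and that closes the ring. C5-N2 drops to a double bond, and O1-C3 drops to a single bond.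

That leaves some open questions. How far have the two new bonds come at the transition state? Has one of them come further? Does anything stand between the two ends of the path?

Bond orders are Wiberg bond orders in the IAO basis and charges are IAO charges, at B3LYP-D3(BJ)/def2-SVP. In the product, the calculation has a C5-O1 distance of 1.35 Å at the product end of the path and an O6-C3 distance of 1.44 Å. The saddle point shows lengths of 1.93 Å for C5-O1 and 2.18 Å for O6-C3 at the transition state. Those two contacts carry a bond order of 0.33 for C5-O1 and a bond order of 0.26 for O6-C3, while the bonds already present in the ring carry a bond order of 2.13 for C5-N2, a bond order of 1.56 for O1-C3 and a bond order of 1.37 for O6-N2. Next, the progress of each new bond: C5-O1 has covered 31% of the way to its product bond order, and O6-C3 has covered 28% of the way to its product bond order. C5-O1 and O6-C3 are about equally far along at the transition state, with a synchronicity of 0.95 at the transition state. On average the two forming bonds stand at 30% of their change in bond order at the transition state, and this is an early transition state. As for the whole path, the path runs in one stage.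

Which partner gives electrons on the way to the saddle point? Partner A has given up 0.03 e of charge at the transition state, and partner B has taken up 0.03 e of charge at the transition state.

How high is the climb, and where does the step end? The level is ωB97M-V/def2-TZVP//B3LYP-D3(BJ)/def2-SVP in the gas phase and the energies are given in free energy (low modes after Grimme, 1 atm), unless something else is named; a barrier is counted from the complex of the two partners. For this step the calculation gives a barrier in free energy (low modes after Grimme, 1 atm) above the complex of the two partners at ωB97M-V/def2-TZVP//B3LYP-D3(BJ)/def2-SVP in the gas phase that comes to 19.8 kcal/mol. The path ends with a -32.5 kcal/mol reaction energy in free energy (low modes after Grimme, 1 atm) between the minima at the two ends of the path at ωB97M-V/def2-TZVP//B3LYP-D3(BJ)/def2-SVP in the gas phase.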